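`CC(C)[C:4]1=[C:2](Cl)[C:8](=[O:5])[C:3](=[O:1])[O:10]1`

What changes in the loss of carbon monoxide from this ring when the isopropyl group on C4 gives way to a 4-chlorophenyl group?

Start with the bonds. Two bonds have to break, O10-C3 and C3-C8, and C3 leaves with O1 as carbon monoxide, `[C-]#[O+]`. No new bond between separate atoms is needed. The isopropyl member starts from `CC(C)[C:4]1=[C:2](Cl)[C:8](=[O:5])[C:3](=[O:1])[O:10]1`, a five-membered ring of C4, C2, C8, C3 and O10. In what remains, `CC(C)[C:4]([C:2](Cl)=[C:8]=[O:5])=[O:10]`, O10-C4 rises to a double bond, C8-C2 rises to a double bond, and C2-C4 drops to a single bond, while in the carbon monoxide C3-O1 rises to a triple bond.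

The 4-chlorophenyl member starts from `Clc1ccc([C:4]2=[C:2](Cl)[C:8](=[O:5])[C:3](=[O:1])[O:10]2)cc1`. Everything else in the ring is as before, and the one change sits on C4. That atom breaks neither of the two bonds. It keeps both of its ring neighbours, O10 and C2, and O10 is one end of the breaking O10-C3. The group therefore stands next to the bond-breaking, on an atom whose own bonds change in order.

That leaves some open questions. What does the change of group do to the barrier? Does O10-C3, the breaking bond that ends beside C4, look any different at the transition state? What about C3-C8? And where does each step end?

Energies come in here, and unless something else is named, an energy here is an electronic energy at ωB97M-V/def2-TZVP on geometries from B3LYP-D3(BJ)/def2-SVP in the gas phase, and a barrier is counted from the reactant at its lowest located minimum. In the calculation, going from the isopropyl member to the 4-chlorophenyl member raises the barrier in electronic energy above the reactant at its lowest located minimum at ωB97M-V/def2-TZVP//B3LYP-D3(BJ)/def2-SVP in the gas phase by 1.9 kcal/mol, from 31.0 kcal/mol to 32.9 kcal/mol.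

Now for the transition states, bond by bond, beginning at O10-C3 and moving on to C3-C8. Here bond orders are Wiberg bond orders in the IAO basis, at B3LYP-D3(BJ)/def2-SVP. Set side by side, the two members are about the same in the mean share of their change in bond order that the two breaking bonds have made, the share of its change in bond order that O10-C3 has made, the share of its change in bond order that C3-C8 has made and the synchronicity, all at the transition state. Within the 4-chlorophenyl member, the two breaking bonds can also be set against each other: O10-C3 is further along than C3-C8 at the transition state of the 4-chlorophenyl member.

Where does the saddle point lie on the path? In the calculation, the transition state is late in both members.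

Each step ends at carbon monoxide and an open chain, `CC(C)C(=O)C(Cl)=C=O` for the isopropyl member and `O=C=C(Cl)C(=O)c1ccc(Cl)cc1` for the 4-chlorophenyl member. For these two ends, the reaction energy in electronic energy between the separate, relaxed molecules of the two sides at ωB97M-V/def2-TZVP//B3LYP-D3(BJ)/def2-SVP in the gas phase for the isopropyl member, 19.0 kcal/mol, is lower than that for the 4-chlorophenyl member, 20.4 kcal/mol.

Finally, back to the two barriers, where the barrier in electronic energy above the reactant at its lowest located minimum at B3LYP-D3(BJ)/def2-SVP in the gas phase for the 4-chlorophenyl member, 35.3 kcal/mol, is higher than that for the isopropyl member, 30.7 kcal/mol.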